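I start with the drawing: `CC/[CH:1]=[N+:8](/C)[O-:7].CO[C:6]#[C:5]C>>CC[C@H:1]1[N:8](C)[O:7][C:6](OC)=[C:5]1C`. C1 carries an ethyl group and one hydrogen, and a double bond ties it to N8. N8 carries a methyl group and O7, with a formal plus on N8 and a formal minus on O7. On the other partner, C5 carries a methyl group and C6 carries a methoxy group, and a triple bond joins the two. I commit to the bonds. C1-C5 forms. O7-C6 forms. C1-N8 drops to a single bond, and C5-C6 drops to a double bond. The drawn product has a ring of five atoms: C1, N8, O7, C6 and C5.

The step drawn here, read from left to right, is a 1,3-dipolar cycloaddition of a nitrone to an alkyne.

Now the forecaster's reasoning. The forecaster reasoned that the methoxy group should push electrons toward C5. It judged the two partners electronically matched. The forecaster reasoned that the linear alkyne must bend toward the geometry of the ring, and that this should make the step more demanding. The methyl groups and the ethyl group would add to the barrier. The methoxy group should offset part of that. For the energy of the whole step, the forecaster expected the new sigma bonds to outweigh the pi bonds given up. It expected the double bond beside the ring oxygen to release more energy, despite a weak nitrogen-oxygen bond.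

I fix my terms before any number: the level is ωB97M-V/def2-TZVP//B3LYP-D3(BJ)/def2-SVP in the gas phase, the energies are given in electronic energy and a barrier is counted from the separated molecules, unless something else is named. The calculation places the saddle point at a barrier of 13.8 kcal/mol above the separated molecules, in electronic energy at ωB97M-V/def2-TZVP//B3LYP-D3(BJ)/def2-SVP in the gas phase. On the height of that climb, the blind forecast of 17.0 kcal/mol for the barrier in electronic energy above the separated molecules at ωB97M-V/def2-TZVP//B3LYP-D3(BJ)/def2-SVP in the gas phase lies 3.2 kcal/mol over the calculated value.

I go through the kinds of energy one at a time. Zero-point energy is next, and I write down a barrier of 14.8 kcal/mol above the separated molecules, in electronic energy with zero-point energy at ωB97M-V/def2-TZVP//B3LYP-D3(BJ)/def2-SVP in the gas phase. The enthalpy of activation is the heat content of the saddle point minus that of the starting molecules, vibrations and thermal motion included. For that kind I note a barrier of 14.2 kcal/mol above the separated molecules, in enthalpy at ωB97M-V/def2-TZVP//B3LYP-D3(BJ)/def2-SVP in the gas phase. Free energy comes next, with a barrier of 28.3 kcal/mol above the separated molecules, in free energy (harmonic, 1 atm) at ωB97M-V/def2-TZVP//B3LYP-D3(BJ)/def2-SVP in the gas phase. The low modes are my next stop, and there I note a barrier of 28.3 kcal/mol above the separated molecules, in free energy (low modes after Grimme, 1 atm) at ωB97M-V/def2-TZVP//B3LYP-D3(BJ)/def2-SVP in the gas phase. The standard state is my last stop, and I write down a barrier of 26.4 kcal/mol above the separated molecules, in free energy (low modes after Grimme, 1 M) at ωB97M-V/def2-TZVP//B3LYP-D3(BJ)/def2-SVP in the gas phase.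

Now the starting point of the count. The two partners can also start from the complex they form. From there I get a barrier of 20.3 kcal/mol above the complex of the two partners, in electronic energy at ωB97M-V/def2-TZVP//B3LYP-D3(BJ)/def2-SVP in the gas phase. In free energy I note a barrier of 22.1 kcal/mol above the complex of the two partners, in free energy (low modes after Grimme, 1 M) at ωB97M-V/def2-TZVP//B3LYP-D3(BJ)/def2-SVP in the gas phase. How far apart do the two zeros lie? Counted from the complex of the two partners the barrier in electronic energy at B3LYP-D3(BJ)/def2-SVP in the gas phase is 9.3 kcal/mol higher than counted from the separated molecules. One caution: in a basis of this size each partner borrows the other's basis functions once the two are close, which lowers the complex and the transition state by a few kcal/mol against the separated molecules (basis-set superposition).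

Where does the step lead? I get a reaction energy that comes to -58.7 kcal/mol between the separate, relaxed molecules of the two sides, in electronic energy at ωB97M-V/def2-TZVP//B3LYP-D3(BJ)/def2-SVP in the gas phase. The blind forecast of -38.0 kcal/mol for the reaction energy in electronic energy between the separate, relaxed molecules of the two sides at ωB97M-V/def2-TZVP//B3LYP-D3(BJ)/def2-SVP in the gas phase lies 20.7 kcal/mol over the calculated value. I also note a reaction energy that comes to -52.1 kcal/mol between the minima at the two ends of the path, in electronic energy at ωB97M-V/def2-TZVP//B3LYP-D3(BJ)/def2-SVP in the gas phase.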